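`C1CC1[N+:4](=[CH2:8])[O-:5].CCOC[C:6]#[CH:1]`

Five atoms make up the ring in which the bonds change: C8, N4 and O5 of one molecule, C6 and C1 of the other. For the cyclopropyl member the reaction is drawn as `C1CC1[N+:4](=[CH2:8])[O-:5].CCOC[C:6]#[CH:1]>>CCOC[C:6]1=[CH:1][CH2:8][N:4](C2CC2)[O:5]1`. The unit of C8, N4 and O5 carries a positive charge on N4 and a negative charge on O5. The other molecule brings the triple bond between C6 and C1, with the ether chain on C6 and a hydrogen on C1. Two bonds form: C8-C1 joins the methylene end to the carbon bearing that hydrogen, and O5-C6 joins the oxygen to the carbon bearing the chain. C8-N4 drops to a single bond, and the link between C1 and C6 ends as the double bond of the ring.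

The phenyl member starts from `[CH2:8]=[N+:4]([O-:5])c1ccccc1` and meets the same partner, `C#CCOCC`, to give `CCOC[C:6]1=[CH:1][CH2:8][N:4](c2ccccc2)[O:5]1`. The cyclopropyl member gives `CCOC[C:6]1=[CH:1][CH2:8][N:4](C2CC2)[O:5]1`. What varies is the group on N4. N4 forms no new bond and breaks none; it stands next to C8 and O5, the two atoms of this molecule that take up the new bonds.

What does going from one group to the other do to the barrier? How far has each new bond come at the transition state, what charge sits on the reacting atoms, and where does each step end?

For the energies, the level is ωB97M-V/def2-TZVP//B3LYP-D3(BJ)/def2-SVP in the gas phase, the energies are given in electronic energy and a barrier is counted from the separated molecules, unless something else is named. Going from the phenyl member to the cyclopropyl member raises the barrier in electronic energy above the separated molecules at ωB97M-V/def2-TZVP//B3LYP-D3(BJ)/def2-SVP in the gas phase by 3.6 kcal/mol, from 8.0 kcal/mol to 11.6 kcal/mol.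

Next come the transition states, with C8-C1 and O5-C6 as the two bonds to examine, each one atom away from N4. By bond order is meant the Wiberg bond order in the IAO basis, by charge the IAO charge, at B3LYP-D3(BJ)/def2-SVP. Along the path, the transition state is early in both members. For the bonds and the four atoms that take them up, the two members are about the same in the share of its change in bond order that C8-C1 has made, the share of its change in bond order that O5-C6 has made, the charge on C8, the charge on O5, the charge on C1 and the charge on C6, all at the transition state.

The end of the step comes next, with both new bonds in place. The reaction energy in electronic energy between the separate, relaxed molecules of the two sides at ωB97M-V/def2-TZVP//B3LYP-D3(BJ)/def2-SVP in the gas phase for the cyclopropyl member, -53.0 kcal/mol, is higher than that for the phenyl member, -55.1 kcal/mol.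

The geometry's own level offers a second view of the barriers: the barrier in electronic energy above the separated molecules at B3LYP-D3(BJ)/def2-SVP in the gas phase for the phenyl member, 2.9 kcal/mol, is lower than that for the cyclopropyl member, 6.7 kcal/mol.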